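Student: How high is the barrier for this step, and how much does the number differ from one level of theory to another?

Tutor: Let us begin with the drawing, before any energy, and look at what sits on the reacting atoms: `C[CH2:3][OH:1].C[C:6](C)=[N:4]c1ccc(Cl)cc1>>C[CH:3]=[O:1].C[CH:6](C)[NH:4]c1ccc(Cl)cc1`. On the left, C3 carries a methyl group, a hydrogen that stays, the hydrogen H3 and the oxygen O1, and O1 in turn carries H1. In the partner, C6 carries two methyl groups and a double bond to N4, and N4 carries a benzene ring with a chlorine at the position opposite.

Now compare the two sides. H3 moves from C3 to C6, so H3-C3 breaks and H3-C6 forms. H1 moves from O1 to N4, so O1-H1 breaks and H1-N4 forms. C3-O1 rises to a double bond, and C6-N4 drops to a single bond.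

The step drawn here, read from left to right, is an uncatalysed transfer of two hydrogens from an alcohol to an imine.

Two things are open here. How high is the saddle point that links these two sides? And how far apart do the levels place it?

The saddle point and the minima on both sides were optimised at B3LYP-D3(BJ)/def2-SVP, and each other level we look at is a single point on those geometries. Energies are given in electronic energy at B3LYP-D3(BJ)/def2-SVP in the gas phase and a barrier is counted from the separated molecules, unless something else is named. Our starting point is a barrier that comes to 17.6 kcal/mol in electronic energy above the separated molecules at B3LYP-D3(BJ)/def2-SVP in the gas phase. Beside it stands a reaction energy that comes to -7.9 kcal/mol in electronic energy between the separate, relaxed molecules of the two sides at B3LYP-D3(BJ)/def2-SVP in the gas phase.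

The next name to take is B3LYP/def2-SVP, which has the same basis set. What does the step come to there? On those geometries we get a barrier that comes to 25.4 kcal/mol in electronic energy above the separated molecules at B3LYP/def2-SVP//B3LYP-D3(BJ)/def2-SVP in the gas phase. For the two sides of the step, the calculation has a reaction energy that comes to -7.4 kcal/mol in electronic energy between the separate, relaxed molecules of the two sides at B3LYP/def2-SVP//B3LYP-D3(BJ)/def2-SVP in the gas phase. Set against B3LYP-D3(BJ)/def2-SVP, B3LYP/def2-SVP//B3LYP-D3(BJ)/def2-SVP raises the barrier, counted from the separated molecules, by 7.8 kcal/mol; both barriers are in electronic energy in the gas phase.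

Now change both the functional and the basis set, and take ωB97M-V/def2-TZVP. What do the two quantities come to now? On the same geometries we arrive at a barrier that comes to 29.1 kcal/mol in electronic energy above the separated molecules at ωB97M-V/def2-TZVP//B3LYP-D3(BJ)/def2-SVP in the gas phase. Next to it stands a reaction energy that comes to -5.6 kcal/mol in electronic energy between the separate, relaxed molecules of the two sides at ωB97M-V/def2-TZVP//B3LYP-D3(BJ)/def2-SVP in the gas phase. Set against B3LYP-D3(BJ)/def2-SVP, ωB97M-V/def2-TZVP//B3LYP-D3(BJ)/def2-SVP raises the barrier, counted from the separated molecules, by 11.5 kcal/mol; both barriers are in electronic energy in the gas phase.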